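Drawn with its labels, the step is `[cH:11]1[cH:7][n:6][n:5][cH:2][n:9]1.[CH2:8]=[CH2:10]>>[CH:11]1=[N:9][C@@H:2]2[N:5]=[N:6][C@H:7]1[CH2:8][CH2:10]2`. The ring has six members, three of them nitrogen. C2 stands between the nitrogens N5 and N9 and carries one hydrogen. C7 stands between N6 and C11 and also carries one hydrogen. Ethylene bears nothing but hydrogens on C8 and C10.

The step drawn here, read from left to right, is a Diels-Alder reaction of an azine with an alkene.

Which bonds change? C7-C8 and C2-C10 form, two new bonds that tie ethylene across the ring. C8-C10 drops to a single bond, as do C7-N6, N5-C2, C11-C7 and C2-N9. N6-N5 and C11-N9 each rise to a double bond.

How high should the climb be, judging from the structures alone? The forecaster reasoned that three ring nitrogens would give the ring a low-lying unoccupied orbital. That orbital should make addition of so unreactive a partner feasible. The forecaster thought that ethylene would offer only a moderate orbital match for want of a donor group. The ring would also have to give up its special stabilisation at the saddle point.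

And where should the path end? Two pi bonds would be traded for two sigma bonds, and that trade should pay. The forecaster argued that the lost ring stabilisation and the cost of the new bicyclic framework would offset part of the gain. The net result should still lie clearly below the reactants.

Now the energies. What follows is electronic energy at ωB97M-V/def2-TZVP on geometries from B3LYP-D3(BJ)/def2-SVP in the gas phase wherever nothing else is named, with each barrier counted from the separated molecules. The climb to the saddle point comes out as an 18.3 kcal/mol barrier in electronic energy above the separated molecules at ωB97M-V/def2-TZVP//B3LYP-D3(BJ)/def2-SVP in the gas phase. The blind forecast of 27.0 kcal/mol for the barrier in electronic energy above the separated molecules at ωB97M-V/def2-TZVP//B3LYP-D3(BJ)/def2-SVP in the gas phase lies 8.7 kcal/mol over the calculated value.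

What do the other kinds of energy make of the same saddle point? Zero-point energy comes in with a 20.6 kcal/mol barrier in electronic energy with zero-point energy above the separated molecules at ωB97M-V/def2-TZVP//B3LYP-D3(BJ)/def2-SVP in the gas phase. The enthalpy of activation is the difference in enthalpy between the transition state and the reactants, with zero-point and thermal energy included. The step has a 19.3 kcal/mol barrier in enthalpy above the separated molecules at ωB97M-V/def2-TZVP//B3LYP-D3(BJ)/def2-SVP in the gas phase. Free energy comes next, with a 32.1 kcal/mol barrier in free energy (harmonic, 1 atm) above the separated molecules at ωB97M-V/def2-TZVP//B3LYP-D3(BJ)/def2-SVP in the gas phase. The low modes after Grimme give a 32.1 kcal/mol barrier in free energy (low modes after Grimme, 1 atm) above the separated molecules at ωB97M-V/def2-TZVP//B3LYP-D3(BJ)/def2-SVP in the gas phase. The other standard state brings a 30.2 kcal/mol barrier in free energy (harmonic, 1 M) above the separated molecules at ωB97M-V/def2-TZVP//B3LYP-D3(BJ)/def2-SVP in the gas phase and a 30.2 kcal/mol barrier in free energy (low modes after Grimme, 1 M) above the separated molecules at ωB97M-V/def2-TZVP//B3LYP-D3(BJ)/def2-SVP in the gas phase.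

From where is the count begun? The two partners also form a complex, and that minimum is a starting point of its own. From it the calculation counts a 21.0 kcal/mol barrier in electronic energy above the complex of the two partners at ωB97M-V/def2-TZVP//B3LYP-D3(BJ)/def2-SVP in the gas phase. In free energy the same zero gives a 26.4 kcal/mol barrier in free energy (harmonic, 1 M) above the complex of the two partners at ωB97M-V/def2-TZVP//B3LYP-D3(BJ)/def2-SVP in the gas phase. Counted from the complex of the two partners the barrier in electronic energy at B3LYP-D3(BJ)/def2-SVP in the gas phase is 3.9 kcal/mol higher than counted from the separated molecules. Keep basis-set superposition in mind: with a double-zeta basis, partners that sit close use each other's basis functions, so the complex and the saddle point both come out a few kcal/mol too low relative to the separated molecules.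

Where does the step lead? The path ends with a reaction energy of -18.3 kcal/mol in electronic energy between the minima at the two ends of the path at ωB97M-V/def2-TZVP//B3LYP-D3(BJ)/def2-SVP in the gas phase. The same path carries a reaction energy of -14.1 kcal/mol in electronic energy between the minima at the two ends of the path at B3LYP-D3(BJ)/def2-SVP in the gas phase. The calculation arrives at a reaction energy of -21.1 kcal/mol in electronic energy between the separate, relaxed molecules of the two sides at ωB97M-V/def2-TZVP//B3LYP-D3(BJ)/def2-SVP in the gas phase. The blind forecast of -21.0 kcal/mol for the reaction energy in electronic energy between the separate, relaxed molecules of the two sides at ωB97M-V/def2-TZVP//B3LYP-D3(BJ)/def2-SVP in the gas phase lies 0.1 kcal/mol over the calculated value and counts as a hit.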